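A: Here is the step as drawn: `N1N=C([C@H](C)CC1=O)c1ccc(cc1)-c1nn[c:2](cc1)[O-:4].[CH3:8][Cl:6]>>C1C(NN=C([C@@H]1C)c1ccc(-c2nn[c:2]([O:4][CH3:8])cc2)cc1)=O.[Cl-:6]`. In the substrate, O4 sits on C2 and carries the formal negative charge. C2 is a ring carbon, and one of its ring neighbours is a nitrogen. That ring is six-membered and holds two adjacent nitrogens. Across the ring from C2 stands a benzene ring, which links on to a second six-membered ring with a carbonyl group and a methyl group. In the chloromethane, C8 bears three hydrogens and Cl6.

B: In kind, the step is a substitution of halide by an aryloxide. Which bonds have to change?

A: O4-C8 forms and C8-Cl6 breaks. In the product, O4 is bonded to both C2 and C8, and Cl6 stands apart as chloride.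

B: So two questions about C8. How long are those two bonds at the transition state, and where do O4 and Cl6 stand around C8?

A: The transition state shows an O4-C8 separation of 1.96 Å and C8-Cl6 at 2.30 Å at the saddle point. Its geometry has O4-C8-Cl6 at 175° at the transition state. For comparison with the two sides of the step, the computation returns a C8-Cl6 distance of 1.81 Å at the reactant end of the path and an O4-C8 distance of 1.45 Å at the product end of the path.

B: How far has each bond changed, in terms of bonding rather than distance?

A: For this step, GFN2-xTB supplied charges and Wiberg bond orders. The saddle point has a bond order of 0.39 for O4-C8 at the saddle and a bond order of 0.48 for C8-Cl6.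

B: O4 also has its bond to C2. What does that bond look like in the same structure?

A: The computed structure shows a bond order of 1.39 for C2-O4.

B: And which partner supplies the electrons?

A: In the calculation, the substrate has given up charge at the saddle point, and the chloromethane has taken up charge at the saddle point.

B: That leaves the energy. How high is this step?

A: The origin of both energies and geometries is a neural network potential, OrbMol v2. For the climb, barriers start from the complex of both partners, as gas-phase free energy (Grimme's treatment of low modes, 298 K, 1 atm), where nothing else is named. The calculation yields a 19.1 kcal/mol barrier. The path was traced from a single initial conformer. The potential stands in for ωB97M-V with def2-TZVPD.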